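`CC(=O)O[C@H]1C[C@H:9]2[N:3]=[N:6][C@@H:8]1[CH:2]=[N:4]2>>CC(=O)O[C@H]1C[CH:9]=[N:4][CH:2]=[CH:8]1.[N:6]#[N:3]`

`C1C[C@H:9]2[N:3]=[N:6][C@@H:8]1[CH:2]=[N:4]2>>C1C[CH:9]=[N:4][CH:2]=[CH:8]1.[N:6]#[N:3]`

The pair shown is made of two reactions of a single class: each time, from left to right as drawn, a retro-Diels-Alder loss of dinitrogen from the bridged adduct of an azine and an alkene or allene.

One group separates these two reactions: where the acetoxy member carries an acetoxy group on a ring carbon, the hydrogen member carries a plain hydrogen. Everything else about the drawing is shared, and one account serves for both. Each left-hand side is one bridged molecule, with bridgeheads C8 and C9 linked in three ways: through N6 and N3, through C2 and N4, and through two further ring carbons. Each right-hand side has two molecules: dinitrogen and a six-membered ring. C8-N6 and N3-C9 are gone on the right-hand side. N6 and N3 now stand alone, and N6-N3 is a triple bond where the left-hand side has a double bond. In the ring, C8-C2 rises to a double bond, C9-N4 rises to a double bond, and N4-C2 drops to a single bond. The changed position is the ring carbon bonded to C8, on the left-hand side and on the right-hand side alike. That carbon is next to an atom whose bonds change, and its own bonds stay as drawn. A methylene carbon lies between it and C9.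

Gas phase and electronic energy are common to the four reaction energies; both reaction energies are defined alike: the difference between the separate, relaxed molecules of the two sides, with the left-hand side subtracted; at neither level is a structure relaxed again: reactants and products stand as optimised at B3LYP-D3(BJ)/def2-SVP; lower means further towards the negative; at 1.0 kcal/mol or less apart, two reaction energies are too close to call.

For the reaction energy at B3LYP-D3(BJ)/def2-SVP the calculation returns -31.5 kcal/mol for the acetoxy member and -30.2 kcal/mol for the hydrogen member; the two differ by 1.3 kcal/mol, with the acetoxy member the lower.

At ωB97M-V/def2-TZVP the acetoxy member shows a reaction energy of -34.7 kcal/mol, the hydrogen member one of -33.2 kcal/mol: the acetoxy member is lower in reaction energy by 1.5 kcal/mol.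

The difference, the hydrogen member's reaction energy less the acetoxy member's, is what a formal exchange would cost or give: the hydrogen member's reaction forwards together with the acetoxy member's backwards.

The acetoxy member's reaction energy shifts by -3.2 kcal/mol between B3LYP-D3(BJ)/def2-SVP and ωB97M-V/def2-TZVP; the hydrogen member's shifts by -3.0 kcal/mol; that takes the difference from +1.3 kcal/mol to +1.5 kcal/mol: a change of 0.2 kcal/mol.

The count for this class covers 416 pairs built from 385 reactions: a pair's difference changes by a median of 0.2 kcal/mol, against 3.1 kcal/mol for a reaction energy alone, both as sizes; in eight pairs out of ten the change is 0.5 kcal/mol or less; for the 191 pairs that can be ranked at B3LYP-D3(BJ)/def2-SVP, the ranking at ωB97M-V/def2-TZVP is the same in 168, reversed in none and too close to call in 23; the pairs counted for the class include this pair.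

For a pair of the class that was not counted, take the difference as it stands at B3LYP-D3(BJ)/def2-SVP and use that value at ωB97M-V/def2-TZVP: eight pairs out of ten stay within 0.5 kcal/mol; of the 191 ranked pairs the ranking survives in 168; a difference changes by 0.2 kcal/mol in the median, a reaction energy on its own shifts by 3.1 kcal/mol: at least twice as much; what is measured is the change of level, not the error of either level.

This pair's own difference changes by 0.2 kcal/mol between the two settings, within the rule's 0.5 kcal/mol; the ranking is the same both times: the acetoxy member lies lower at B3LYP-D3(BJ)/def2-SVP and at ωB97M-V/def2-TZVP.

How often such an estimate holds was counted on some computed cases of the class; for further cases it may hold less often.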